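Student: In this step, which bonds change between which atoms, and what margin do I keep on the barrier of a further step of its class?

Tutor: Let us take it from the drawing, atom by atom. The step as drawn is `C[Si](C)(C)/[C:9](=[CH:3]/[C:4](C)=[O:2])[CH3:5]>>C[Si](C)(C)[C:9](/[CH:3]=[C:4](/C)[OH:2])=[CH2:5]`. The step drawn here, read from left to right, is a [1,5] sigmatropic shift of hydrogen from a methyl group, cis to the carbonyl group, to the oxygen of an enone or enal, giving a dienol. C9 carries a trimethylsilyl group, the methyl carbon C5 and, through a double bond, C3. C5 bears three hydrogens, and H5 is one of them. C3 bears a single hydrogen and links C9 to C4. C4 is the carbonyl carbon of a ketone: it bears a methyl group of its own and the double-bonded oxygen O2, and O2 bears no hydrogen. The H5-C5 bond breaks, and the H5-O2 bond forms. Along the chain of atoms between them, C5-C9 rises to a double bond, C9-C3 drops to a single bond, C3-C4 rises to a double bond, and C4-O2 drops to a single bond. What is new in the product, `[CH2:5]=[C:9](/[CH:3]=[C:4](/C)[OH:2])[Si](C)(C)C`, is the hydroxyl group on C4 and the methylene end at C5. In this class one molecule passes through the saddle point; its barriers here are measured from the reactant at its lowest located minimum, at B3LYP-D3(BJ)/def2-SVP, on that level's own geometries and harmonic frequencies, the gas ideal at 1 atm, 298.15 K. From electronic to Gibbs free energy a barrier adds three changes: zero-point energy, thermal enthalpy, and entropy times minus the temperature. This step's correction, -2.0 kcal/mol, is the barrier in free energy, 26.2 kcal/mol, less the electronic barrier, 28.2 kcal/mol. The class is counted over 225 steps: their median correction is -1.6 kcal/mol, and four in five of them fall between -2.0 kcal/mol and -1.2 kcal/mol; the step told here lies at the lower end of that range. With only the electronic barrier of a further step in hand: take off 1.6 kcal/mol, keep 0.4 kcal/mol as margin; at least four of five counted steps lay inside. For this step the median correction gives 26.6 kcal/mol, the computed barrier 26.2 kcal/mol: a gap of 0.4 kcal/mol, inside the margin.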